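`COC(=O)O[C:10]1=[C:4](C(=O)OC)[C:1](=[O:6])[C:9](=[O:3])[O:7]1`

Two bonds have to break, O7-C9 and C9-C1, and no bond forms between atoms that stand apart in the reaction as drawn: `COC(=O)O[C:10]1=[C:4](C(=O)OC)[C:1](=[O:6])[C:9](=[O:3])[O:7]1>>COC(=O)O[C:10]([C:4](C(=O)OC)=[C:1]=[O:6])=[O:7].[C-:9]#[O+:3]`. As drawn, from left to right, this step is a loss of carbon monoxide from a furan-2,3-dione to an alpha-oxoketene. The reactant is a five-membered ring of C10, C4, C1, C9 and O7, with O7 as its single ring oxygen and no hydrogen on any ring atom. C10 and C4 are joined by the ring double bond. Besides O7, C10 bears an exocyclic oxygen that carries a methoxycarbonyl group, a methyl carbonate substituent; C4 bears a methyl ester group. C1 and C9 are neighbouring carbonyl carbons: C1 holds O6 as a ketone oxygen, while C9 holds O3 and is bonded to the ring oxygen O7, a lactone link. C9 is the atom shared by both bonds that break. Breaking O7-C9 opens the ring, and breaking C9-C1 detaches C9 with O3 as a separate molecule. In the same step C9-O3 rises from a double to a triple bond, C1-C4 rises to a double bond, C4-C10 drops to a single bond, and O7-C10 rises to a double bond. The organic product is an open chain: C10 is now a carbonyl carbon with O7 as its oxygen, and C4, bearing the ester group, is doubly bonded to C1, which holds O6 in a cumulated pair of double bonds. The other product is carbon monoxide, with C9 triply bonded to O3, a formal negative charge on C9 and a formal positive charge on O3. Gas phase, electronic energies, barriers from the reactant at its lowest located minimum; the geometries come from B3LYP-D3(BJ)/def2-SVP. At M06-2X/def2-TZVP this step's barrier is 22.5 kcal/mol, at ωB97M-V/def2-TZVP 22.1 kcal/mol: a move by -0.4 kcal/mol. Among the 219 steps of its class computed alike the median move is -1.0 kcal/mol; between -1.5 kcal/mol and -0.4 kcal/mol lie eight of ten: this step lies at the upper edge of that span. Add the class's median to a barrier at M06-2X/def2-TZVP: in eight of ten or more of these steps the sum lay within 0.6 kcal/mol of the barrier at ωB97M-V/def2-TZVP; on a next step of the class allow for as much. For this step too the sum came within the allowance: 21.5 kcal/mol, 0.6 kcal/mol from its barrier at ωB97M-V/def2-TZVP.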